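The reaction as drawn is `O=C(O)c1csc([C@H]2CC[C@@H]3[C@@H](COc4ccc(Cl)c(Cl)c4)[C@H]([OH:6])C[C@@H]3O2)n1.CN(C)c1cc[n+:3]([C:7](C)=O)cc1.CC(C)C(=O)[O-:8]>>C[C:7](=O)[O:6][C@@H]1C[C@@H]2O[C@@H](c3nc(C(=O)O)cs3)CC[C@@H]2[C@H]1COc1ccc(Cl)c(Cl)c1.CC(C)C(=O)[OH:8].CN(C)c1cc[n:3]cc1`. The substrate carries a secondary hydroxyl group, O6-H6, on a five-membered carbocycle fused to a six-membered ring that contains one oxygen atom. A thiazole ring bearing a carboxylic acid group stands on the six-membered ring, and a dichlorophenoxymethyl group stands on the ring carbon next to the one bearing O6. The acetyl dimethylaminopyridinium has its acetyl carbon C7 bonded to the ring nitrogen N3, which bears the formal positive charge. The isobutyrate bears the formal negative charge on O8. In the products, O6-C7 and H6-O8 are new bonds, while C7-N3 and O6-H6 are lost. In kind, the step is an acyl transfer from an acyl pyridinium ion to an alcohol, with a carboxylate taking the proton.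

The forecaster was shown the drawings, the bonds that change, the method and the questions, but no number. The forecaster pictured a tightly bound ion pair on the reactant side. The forecaster expected the isobutyrate to act as a very strong base in the gas phase and to raise the nucleophilicity of O6. The forecaster reasoned that the positive ring nitrogen should leave C7-N3 weak. The forecaster judged the pyridine an excellent leaving group. The forecaster argued that the change from ions to neutral species should favour the step. The forecaster expected part of the electrostatic attraction to be retained during the rehybridisation of C7, at some cost in energy. The forecaster expected C7-N3 to be clearly stretched at the transition state because C7 should be becoming tetrahedral and the pyridine should be starting to leave. The forecaster reasoned that the strong basicity of the isobutyrate in the gas phase should place H6 near the midpoint of its transfer from O6 to O8.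

The neural network potential OrbMol v2 gave the structures and energies. The potential was built to copy ωB97M-V/def2-TZVPD. A small network taught on similar steps at the potential's target DFT level corrected the electronic energies. Values are gas-phase electronic energy, measured from the starting minimum; in that minimum the molecules lie together as one complex. The overall energy change of the step is a -15.2 kcal/mol reaction energy from start to end of the path, with the products still together as one complex. The calculation assigns the step an activation barrier of 12.0 kcal/mol, and the blind forecast of 12.0 kcal/mol for the barrier proved right to the printed digit. The start is one located arrangement of the partners, in one conformer, which need not be the lowest.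

The ester and acid bonds appear as O6-C7 at 1.36 Å at the product end of the path and H6-O8 at 0.98 Å at the product end. For comparison, the optimised saddle point shows O6-C7 measuring 2.06 Å and H6-O8 at 1.21 Å and C7-N3 at 1.53 Å and O6-H6 at 1.20 Å in the transition state. The Wiberg bond orders were computed with GFN2-xTB. The two forming bonds carry O6-C7 with a bond order of 0.24 at the saddle and H6-O8 with a bond order of 0.42. The two breaking bonds carry C7-N3 with a bond order of 0.84 and O6-H6 with a bond order of 0.41.

The acetyl group on N3 shows a C7-N3 separation of 1.47 Å at the start of the path, next to C7-N3 at 1.53 Å at the saddle point. The forecast of 1.85 Å for C7-N3 proved 0.32 Å too long. The hydroxyl group shows O6-H6 of length 0.99 Å at the path's start, set against O6-H6 at 1.20 Å in the transition structure. The guess of 1.30 Å for O6-H6 came out 0.10 Å too long. Electronic energies include no zero-point energy, while a hydrogen moves in this step. The path ends with the pyridine off the carbon, and a shallow adduct in between cannot be ruled out at the reference level.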